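`C[S@@:9](=[O:3])[CH2:5][CH2:8]c1cccc(C#N)c1`

Notes to self on one step, drawing first. S9 carries three things: a methyl group, O3 and the methylene carbon C5. C5 is bonded to C8, and C8 is the benzylic carbon: it bears the benzene ring, which has a cyano group meta to the side chain, plus H8 and one further hydrogen. The drawing gives S9 a defined configuration, and that mark is gone on the right.

The whole thing as drawn: `C[S@@:9](=[O:3])[CH2:5][CH2:8]c1cccc(C#N)c1>>C[S:9][OH:3].N#Cc1cccc([CH:8]=[CH2:5])c1`.

The step drawn here, read from left to right, is a sulfoxide syn elimination.

Read across the arrow: H8-O3 forms, H8-C8 breaks, C5-S9 breaks. S9-O3 drops to a single bond, and C8-C5 rises to a double bond, which gives the vinyl group on the ring. The benzene ring and its cyano group appear unchanged on the right. Sulfur keeps its methyl group and O3, and O3 now holds the former H8. The atoms involved make up one chain, C8, C5, S9, O3, and H8 moves from one end of that chain to the other. One molecule stands on the left, two separate molecules on the right.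

Two things stay open from the drawing alone: where the transition state lies, and how the changes of H8-C8 and H8-O3 run against each other.

Conventions: the level is B3LYP-D3(BJ)/def2-SVP in the gas phase and the energies are given in electronic energy, unless something else is named; a barrier is counted from the minimum at the reactant end of the path. Also, the bond orders are of Wiberg's kind, in the IAO basis.

Keep an eye on H8 and on C5-S9: at 26% of the stretch of the path in which the bonds change the electronic energy at B3LYP-D3(BJ)/def2-SVP in the gas phase is 16.2 kcal/mol above the minimum at the reactant end of the path, with H8-O3 at 1.61 Å (bond order 0.15), H8-C8 at 1.14 Å (0.75), C5-S9 at 2.18 Å (0.69).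

Where along this stretch does the transition state lie? The transition state lies at 41% of the stretch of the path in which the bonds change.

How high is the barrier there? The calculation finds a barrier in electronic energy above the minimum at the reactant end of the path at B3LYP-D3(BJ)/def2-SVP in the gas phase that comes to 22.9 kcal/mol. Beside it stands a barrier in electronic energy above the minimum at the reactant end of the path at ωB97M-V/def2-TZVP//B3LYP-D3(BJ)/def2-SVP in the gas phase that comes to 33.0 kcal/mol.

How far have the bond changes come at that point? Judged by how far the bond changes have come at the transition state, 49% on average (under 40% early, over 60% late), the transition state is central; the per cent of the stretch says where it lies on the way, which is another measure.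

Along the path the bonds change in one stage.

Do H8-C8 and H8-O3 change together or one after the other? Along the path H8-C8 and H8-O3 change together.

Which of those two is further along at the transition state? At the transition state, H8-C8 and H8-O3 are about equally far along.

Where does C5-S9 reach its midpoint? C5-S9 is half changed at 45% of the stretch of the path in which the bonds change.

Back to H8 and S9: at 76% of the stretch of the path in which the bonds change the electronic energy at B3LYP-D3(BJ)/def2-SVP in the gas phase is 10.3 kcal/mol above the minimum at the reactant end of the path, with H8-O3 at 0.99 Å (bond order 0.78), H8-C8 at 1.88 Å (0.08), C5-S9 at 2.61 Å (0.16).

The point at 76% of that stretch is not the path's end: its energy stands 8.9 kcal/mol above the minimum at the product end of the path. The step comes with a reaction energy in electronic energy between the minima at the two ends of the path at B3LYP-D3(BJ)/def2-SVP in the gas phase that comes to 1.4 kcal/mol. The def2-SVP basis is too small for the bonds of oxidised sulfur. With the geometries unchanged, a better level, ωB97M-V/def2-TZVP, gives this step a reaction energy of +10.5 kcal/mol.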